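What could the forecaster see? It had the drawn structures and the bonds that change, and it had no number of the calculation.

The step is drawn like this: `c1(c(cc2c(c1)c([CH:5]=[O:2])co2)C)OC.[OH:11][C:10]([C@H]1[N:9]([C:7]2=[CH:1]CCCC2)CCC1)=O>>o1cc(c2c1cc(C)c(OC)c2)[C@H:5]([OH:2])[C@H:1]1/[C:7](=[N+:9]2/[C@@H](CCC2)[C:10](=O)[O-:11])CCCC1`

In kind, the step is an addition of a proline enamine to an aldehyde.

What do the structures show? In the substrate, C5 is doubly bonded to O2 in an aldehyde group on a fused ring system, which also bears a methoxy and a methyl group. In the cyclohexanone proline enamine, N9 is bonded to C7, and C7 is doubly bonded to C1. The carboxylic acid group on the proline ring holds C10, with H11 on O11. Between the two sides, C5-C1 forms, O2-H11 forms and H11-O11 breaks. C7-C1 becomes single, N9-C7 turns into a double bond and C5-O2 turns into a single bond. The product as drawn carries a positive charge on N9 and a negative one on O11.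

What was to be guessed from this? The forecaster pictured C1 attacking C5 while the acid proton moved to O2. It reasoned that in the gas phase the alkoxide could not develop as a free charge. The forecaster argued that proton delivery had to keep pace with carbon-carbon bond formation. It expected C5-C1 to lie at a distance typical of enamine additions with strong acid assistance. The forecaster thought the proton should be shared with O2, with H11-O11 stretched clearly beyond its normal length. It reasoned that conjugation with the ring made the aldehyde a weaker electrophile. That should raise the barrier, the forecaster argued. It concluded that the internal acid assistance should be highly effective and keep the barrier in check.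

How high does the barrier lie? The source of both energies and geometries is OrbMol v2, a neural network potential. Values are gas-phase electronic energy, counted from the partners' complex. The calculation arrives at a barrier that comes to 11.7 kcal/mol. The blind forecast of 12.5 kcal/mol for the barrier lies 0.8 kcal/mol over the calculated value. For the balance of the step, it has a -2.1 kcal/mol reaction energy between the minima at either end. The barrier counts from one conformer and arrangement of the partners, and a lower one is not ruled out.

How long is the new carbon-carbon contact? The product has a C5-C1 length of 1.57 Å in the path's last minimum. The computed saddle point shows a C5-C1 length of 1.96 Å at the saddle. The guess of 2.00 Å for C5-C1 is 0.04 Å longer than the calculated value.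

What do the neighbouring bonds look like in that structure? GFN2-xTB yielded the Wiberg bond orders. The carbon framework shows a C5-C1 bond order of 0.44 in the transition structure, with a C7-C1 bond order of 1.31 and an N9-C7 bond order of 1.39. The two oxygen sites show a C5-O2 bond order of 1.40 and an O11-C10 bond order of 1.26.

Where does the proton stand? Its two contacts show an O2-H11 bond order of 0.21 and an H11-O11 bond order of 0.63. On the side of O2, the computed saddle point has an O2-H11 length of 1.42 Å in the transition structure, and the product has an O2-H11 separation of 0.99 Å at the path's product end. On the side of O11, the reactant has an H11-O11 separation of 0.98 Å at the reactant end of the path, and the saddle point has H11-O11 measuring 1.06 Å at the saddle. The guess of 1.20 Å for H11-O11 is 0.14 Å longer than the calculated value. The potential approximates ωB97M-V in def2-TZVPD. One shift fitted to DFT on similar steps lowered the energy of the saddle point by three tenths of a kcal/mol. Zero-point energy is missing from the electronic energies, while a hydrogen moves in this step.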